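A: Start with the groups in `C[Si:7](C)(C)[O:1]/[CH:3]=[CH:2]\[CH:4]=[N:8]\C(F)(F)F>>C[Si:7](C)(C)[N:8](C(F)(F)F)/[CH:4]=[CH:2]\[CH:3]=[O:1]`. A trimethylsilyl group sits on O1 and a trifluoromethyl group sits on N8. O1 stands on C3, N8 stands on C4, and C2 links C3 to C4.

B: Which bonds have to change?

A: N8-Si7 forms and O1-Si7 breaks. C4-C2 rises to a double bond, C3-O1 rises to a double bond, N8-C4 drops to a single bond and C2-C3 drops to a single bond.

B: What do you call that?

A: As drawn, from left to right, this step is a 1,5-shift of a silyl group from oxygen to nitrogen.

B: How high should the barrier be, from the structures alone?

A: The forecaster pictured silicon bound to O1 and N8 at once in the transition state. It reasoned that the cis chain would bring both atoms within reach of silicon at low cost. The forecaster expected the trifluoromethyl group to make N8 a poorer nucleophile toward silicon. It reasoned that this should raise the barrier.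

B: And the energy of the product?

A: The forecaster reasoned that trading a silicon-oxygen bond for a silicon-nitrogen bond would be costly. It expected the trifluoromethyl group to weaken the new silicon-nitrogen bond further. It thought that turning the carbon-nitrogen double bond into a carbon-oxygen double bond would be favourable. It concluded that the silicon-oxygen preference should win and leave the product uphill.

B: Now the calculation. What is the convention?

A: The level is ωB97M-V/def2-TZVP//B3LYP-D3(BJ)/def2-SVP in the gas phase and the energies are given in electronic energy, unless something else is named; a barrier is counted from the reactant at its lowest located minimum. The climb to the saddle point is a 15.4 kcal/mol barrier in electronic energy above the reactant at its lowest located minimum at ωB97M-V/def2-TZVP//B3LYP-D3(BJ)/def2-SVP in the gas phase. As for its height, the blind forecast of 27.0 kcal/mol for the barrier in electronic energy above the reactant at its lowest located minimum at ωB97M-V/def2-TZVP//B3LYP-D3(BJ)/def2-SVP in the gas phase came out 11.6 kcal/mol too high.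

B: What about the other starting point?

A: Counting along the path itself gives a 15.4 kcal/mol barrier in electronic energy above the minimum at the reactant end of the path at ωB97M-V/def2-TZVP//B3LYP-D3(BJ)/def2-SVP in the gas phase.

B: What do other levels give on the same geometries?

A: With the saddle point and the minima on both sides kept as optimised at B3LYP-D3(BJ)/def2-SVP, the barrier in electronic energy above the reactant at its lowest located minimum in the gas phase comes to 15.8 kcal/mol at B3LYP-D3(BJ)/def2-SVP, 13.7 kcal/mol at PBE0-D3(BJ)/def2-SVP, 16.2 kcal/mol at ωB97X-D/def2-SVP, 18.0 kcal/mol at ωB97X-D/def2-TZVP and 15.4 kcal/mol at ωB97M-V/def2-TZVP.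

B: And set against the level of the geometry?

A: To begin with, going from B3LYP-D3(BJ)/def2-SVP to PBE0-D3(BJ)/def2-SVP//B3LYP-D3(BJ)/def2-SVP, in electronic energy in the gas phase, lowers the barrier, counted from the reactant at its lowest located minimum, by 2.1 kcal/mol. Next, going from B3LYP-D3(BJ)/def2-SVP to ωB97X-D/def2-SVP//B3LYP-D3(BJ)/def2-SVP, in electronic energy in the gas phase, moves the barrier, counted from the reactant at its lowest located minimum, by 0.4 kcal/mol, which counts as about the same. Then, going from B3LYP-D3(BJ)/def2-SVP to ωB97X-D/def2-TZVP//B3LYP-D3(BJ)/def2-SVP, in electronic energy in the gas phase, raises the barrier, counted from the reactant at its lowest located minimum, by 2.3 kcal/mol.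

B: And with a solvent continuum around the molecule?

A: For acetonitrile, going from the gas phase to a conductor-like polarizable continuum model of acetonitrile at B3LYP-D3(BJ)/def2-SVP, in electronic energy, moves the barrier, counted from the reactant at its lowest located minimum, by 0.1 kcal/mol, which counts as about the same, and going from the gas phase to the SMD (solvation model based on density) continuum model of acetonitrile at B3LYP-D3(BJ)/def2-SVP, in electronic energy, moves the barrier, counted from the reactant at its lowest located minimum, by 0.4 kcal/mol, which counts as about the same. For toluene, going from the gas phase to a conductor-like polarizable continuum model of toluene at B3LYP-D3(BJ)/def2-SVP, in electronic energy, moves the barrier, counted from the reactant at its lowest located minimum, by 0.1 kcal/mol, which counts as about the same, and going from the gas phase to the SMD (solvation model based on density) continuum model of toluene at B3LYP-D3(BJ)/def2-SVP, in electronic energy, moves the barrier, counted from the reactant at its lowest located minimum, by 0.3 kcal/mol, which counts as about the same.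

B: Where does the step lead?

A: The step carries a 4.7 kcal/mol reaction energy in electronic energy between the minima at the two ends of the path at ωB97M-V/def2-TZVP//B3LYP-D3(BJ)/def2-SVP in the gas phase. It also carries a 4.7 kcal/mol reaction energy in electronic energy between the separate, relaxed molecules of the two sides at ωB97M-V/def2-TZVP//B3LYP-D3(BJ)/def2-SVP in the gas phase. Beside these stands a 4.4 kcal/mol reaction energy in electronic energy between the minima at the two ends of the path at B3LYP-D3(BJ)/def2-SVP in the gas phase. The blind forecast of 6.0 kcal/mol for the reaction energy in electronic energy between the separate, relaxed molecules of the two sides at ωB97M-V/def2-TZVP//B3LYP-D3(BJ)/def2-SVP in the gas phase came out 1.3 kcal/mol too high, which counts as a hit.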